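Student: If I swap the hydrogen on the carbonyl carbon of butanal for an aminooxy group, what does that do to the barrier for splitting off propene?

Tutor: Begin with the two drawings. The aminooxy member is `C[CH2:2][CH2:7][C:1](=O)ON` and the hydrogen member is `C[CH2:2][CH2:7][CH:1]=O`. In both, C1 is the carbonyl carbon, C7 is the methylene carbon bonded to it, and C2 is the next carbon of the chain, which carries H2 and a methyl group. The written reaction for the aminooxy member is `C[CH2:2][CH2:7][C:1](=O)ON>>C[CH:2]=[CH2:7].NO[CH:1]=O`. Between reactant and products C2-H2 breaks, C7-C1 breaks and C1-H2 forms, while C7-C2 rises to a double bond. The chain becomes propene, and C1 keeps its carbonyl oxygen and its substituent. At the transition state the reacting atoms C1, C7, C2 and H2 form a ring of four atoms. The varied group sits directly on C1, an atom that gives up one bond and takes on another.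

A forecaster who saw only the structures reasoned from how well C1 would accept the migrating hydrogen. The forecaster thought that the aldehyde carbon would be strongly electrophilic, with nothing donating into it. It reasoned that the oxygen of the aminooxy group would share a lone pair with the carbonyl group, and that this sharing would stabilise the reactant. The forecaster argued that this stabilisation would be partly spent at the transition state, and that the product's regaining it should not help the barrier. It therefore expected the hydrogen member to have the lower barrier, with a moderate gap between the two.

A word on conventions before any energy: barriers are counted from the reactant as the data set optimised it on its own; unless something else is named they are given in electronic energy, in the gas phase, at B3LYP-D3/TZVP. The energies are the RGD1 data set's own, at B3LYP-D3/TZVP; the set assigned each saddle point to its reaction with a trained classifier and reports no path followed from any of them at a DFT level; bond orders and charges are ours, at B3LYP-D3(BJ)/def2-SVP on the data set's geometries. On which member comes out where, the blind forecast that the hydrogen member would have the lower barrier holds: the barrier in electronic energy at B3LYP-D3/TZVP in the gas phase (above the reactant as the data set optimised it on its own) for the aminooxy member, 93.6 kcal/mol, is higher than that for the hydrogen member, 72.3 kcal/mol. Set side by side, the barrier in electronic energy at B3LYP-D3/TZVP in the gas phase (above the reactant as the data set optimised it on its own) of the aminooxy member lies 21.3 kcal/mol above that of the hydrogen member. As for the size of that gap: the blind forecast of 5.0 kcal/mol for the gap by which the hydrogen member would lie below the other, both barriers taken in electronic energy at B3LYP-D3/TZVP in the gas phase (above the reactant as the data set optimised it on its own), came out 16.3 kcal/mol too small.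

Where does each step come out in energy? The calculation finds that the reaction energy in electronic energy at B3LYP-D3/TZVP in the gas phase (between the molecules of the two sides, each as the data set optimised it on its own) for the hydrogen member, 29.8 kcal/mol, and that for the aminooxy member, 30.1 kcal/mol, are about the same.

Now look at the two transition states, bond by bond. For what follows, by bond order is meant the Wiberg bond order in the IAO basis, at B3LYP-D3(BJ)/def2-SVP on the data set's geometries. The group stands on C1. The bond to ask about next is C1-H2, the new one at that carbon: the share of its change in bond order that C1-H2 has made at the transition state of the hydrogen member, 71%, is smaller than that at the transition state of the aminooxy member, 77%. The other bond at C1 is C7-C1. C1-H2 is further along than C7-C1 at the transition state of the aminooxy member, and at the transition state of the hydrogen member, C7-C1 is less advanced than C1-H2. Then comes the bond that gives up the hydrogen, C2-H2. In the aminooxy member, C2-H2 and C1-H2 are about equally far along at the transition state of the aminooxy member, and C2-H2 is further along than C7-C1 at the transition state of the aminooxy member. For the other one, at the transition state of the hydrogen member, C2-H2 is further along than C7-C1. For the remaining quantities, the two members are about the same in the mean share of their change in bond order that the three forming and breaking bonds have made, the share of its change in bond order that C2-H2 has made, the share of its change in bond order that C7-C1 has made and the synchronicity, all at the transition state.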